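`[Cl:7][C:1][Cl:8].CCOC(=O)C(C)(C)[C:3]#[CH:9]>>CCOC(=O)C(C)(C)[C:3]1=[CH:9][C:1]1([Cl:7])[Cl:8]`

`[Cl:7][C:1][Cl:8].CC(C)(c1ccc(Br)cc1)[C:3]#[CH:9]>>CC(C)(c1ccc(Br)cc1)[C:3]1=[CH:9][C:1]1([Cl:7])[Cl:8]`

The pair shown is made of two reactions of a single class: from left to right as drawn, an addition of a singlet carbene to an alkyne (a cyclopropene forms) each time.

The ethoxycarbonyl member and the 4-bromophenyl member have the same carbene on the left-hand side: C1 bearing the two chlorine atoms Cl7 and Cl8. Its partner in each is a terminal alkyne, with a triple bond joining C3 to C9 and a hydrogen atom on C9. The right-hand side of each reaction holds a single molecule with a three-membered ring. The atoms of that ring are C1, C3 and C9. Two bonds are new, C1-C9 and C1-C3, and no bond is gone as drawn. The link between C3 and C9, triple on the left-hand side, is drawn double on the right-hand side. C1 has two neighbours on the left-hand side and four on the right-hand side.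

The one group that is changed is the ethoxycarbonyl group in the ethoxycarbonyl member and the 4-bromophenyl group in the 4-bromophenyl member. The ethoxycarbonyl group is attached through its carbonyl carbon, the 4-bromophenyl group through the ring carbon opposite the bromine. Each is bonded to an unlabelled carbon that also bears two methyl groups, and that carbon is bonded to C3 on both sides of the reaction. The changed group stands on no atom whose bonds change, and next to none. One carbon lies between it and C3, on the left-hand side, where C3 belongs to the alkyne, and on the right-hand side, where C3 belongs to the ring. C1 and C9 lie further off.

Lower means more negative or less positive, and a lower member is named only where the two differ by more than 1.0 kcal/mol; the same structures, optimised at B3LYP-D3(BJ)/def2-SVP, are used for both kinds of energy, and the harmonic frequencies come from that level; the reaction energies compared come from the single level B3LYP-D3(BJ)/def2-SVP, for the gas phase; right-hand side less left-hand side, taken between the separate, relaxed molecules of the two sides: that is either member's reaction energy; the conditions behind a free energy are an ideal gas at 1 atm for each molecule, and 298.15 K; both reactions join two molecules into one; the entropy lost with the free motion of two molecules enters only the free energy, with a plus sign.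

In electronic energy the reaction energy of the ethoxycarbonyl member is -75.3 kcal/mol and that of the 4-bromophenyl member -74.1 kcal/mol; the difference comes to 1.2 kcal/mol, and the lower value belongs to the ethoxycarbonyl member.

Taken in free energy, the reaction energy is -59.1 kcal/mol in the ethoxycarbonyl member's case and -58.2 kcal/mol in the 4-bromophenyl member's; with a difference of 0.9 kcal/mol no lower member is named.

Run the 4-bromophenyl member's reaction forwards and the ethoxycarbonyl member's backwards, on paper: the energy of that exchange is the 4-bromophenyl member's reaction energy less the ethoxycarbonyl member's.

From electronic energy to free energy, +16.2 kcal/mol is the shift of the ethoxycarbonyl member's reaction energy and +15.9 kcal/mol that of the 4-bromophenyl member's; the difference reads +1.2 kcal/mol in electronic energy and +0.9 kcal/mol in free energy and so changes by 0.3 kcal/mol.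

From 135 reactions of this class 177 pairs were formed and counted: one reaction energy shifts by 15.8 kcal/mol and a pair's difference by 0.5 kcal/mol (median sizes); in eight pairs out of ten the difference changes by 1.0 kcal/mol at most; ranking is possible in electronic energy for 79 pairs: in free energy the ranking comes out the same in 53, opposite in none, too close to call in 26; this pair is part of that count.

On a further pair from this class, estimate the difference in free energy by the one in electronic energy; eight times out of ten the two lie within 1.0 kcal/mol; of the 79 ranked pairs the ranking survives in 53; the 0.5 kcal/mol of a difference compares with 15.8 kcal/mol for a reaction energy on its own: at least double; what is measured is the change of the kind of energy, not the error of the harmonic treatment.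

This pair: a change of 0.3 kcal/mol in the difference, within the 1.0 kcal/mol that covers eight pairs in ten; and a ranking is possible in electronic energy (the ethoxycarbonyl member lower) but not in free energy.

How often such an estimate holds was counted on some computed cases of the class; for further cases it may hold less often.

On the same geometries the more reliable ωB97M-V/def2-TZVP gives electronic reaction energies of -68.6 kcal/mol for the ethoxycarbonyl member and -67.9 kcal/mol for the 4-bromophenyl member.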